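I start with what is drawn. The open chain is `C/[CH:6]=[C:3](\N)[CH:5]=[O:2]`. C6 is an alkene carbon with a methyl group and one hydrogen. C3 carries the amino group and sits between C6 and C5. C5 is the aldehyde carbon, double-bonded to O2. The closed form is `C[CH:6]1[O:2][CH:5]=[C:3]1N`. There C6, O2, C5 and C3 make a ring of four atoms.

Which bonds must change? C6-O2 forms. C3-C6 drops to a single bond. C3-C5 rises to a double bond. C5-O2 drops to a single bond. That makes four bonds, all inside the same ring of four atoms.

Now the blind view from the structures alone. The forecaster reasoned that this is a pericyclic ring closure through a single saddle point, so one stage was expected. The forecaster argued that the amino group stabilizes the open conjugated chain, and that the small ring would gain far less from it. It reasoned that the closure should therefore cost energy, and that the transition state should lie late, close to the ring. For the barrier, the forecaster thought the reverse opening would have a cost of its own, and that the energy of closure should be added on top of it.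

I fix my terms. For the energies, unless something else is named, an energy here is an electronic energy at B3LYP-D3(BJ)/def2-SVP in the gas phase, and a barrier is counted from the minimum at the reactant end of the path. For the bonds, by bond order is meant the Wiberg bond order in the IAO basis, by charge the IAO charge.

I walk the path from the open end. The thing to watch is the gap between C6 and O2. I pick a point near the middle of the stretch: at 48% of the stretch of the path in which the bonds change the electronic energy at B3LYP-D3(BJ)/def2-SVP in the gas phase is 53.8 kcal/mol above the minimum at the reactant end of the path, with C6-O2 at 2.01 Å (bond order 0.46).

Where is the top? The calculation says that the transition state comes at 54% of the stretch of the path in which the bonds change. The climb comes out in the calculation as a barrier of 54.3 kcal/mol in electronic energy above the minimum at the reactant end of the path at B3LYP-D3(BJ)/def2-SVP in the gas phase. On the same geometries the calculation also gives a barrier of 52.8 kcal/mol in electronic energy above the minimum at the reactant end of the path at ωB97M-V/def2-TZVP//B3LYP-D3(BJ)/def2-SVP in the gas phase.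

How far along is the new bond around there? By the calculation, C6-O2 reaches half of its change at 51% of the stretch of the path in which the bonds change.

Next I look at the ring end of the stretch, again at C6 and O2. The calculation finds that at 94% of the stretch of the path in which the bonds change the electronic energy at B3LYP-D3(BJ)/def2-SVP in the gas phase is 42.9 kcal/mol above the minimum at the reactant end of the path, with C6-O2 at 1.64 Å (bond order 0.85).

Now the verdicts. On the height: the blind forecast of 43.0 kcal/mol for the barrier in electronic energy above the minimum at the reactant end of the path at B3LYP-D3(BJ)/def2-SVP in the gas phase came out 11.3 kcal/mol too low. On the place of the top: the blind forecast that the transition state would be late does not hold: judged by how far the bond changes have come, the transition state is central. On the course of the path: the forecast that the path would run in one stage holds: the path has a single stage.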